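At the reactant end of the path the atoms stand as the left side of this reaction draws them: `C[C:1](=[S:2])[O:3][c:8]1ccc(-c2ncco2)cc1>>C[C:1]([S:2][c:8]1ccc(-c2ncco2)cc1)=[O:3]`. The step drawn here, read from left to right, is a 1,3 shift of an aryl group from oxygen to sulfur in O-aryl thiono compounds. In the reactant, C1 carries a methyl group, a double bond to S2 and a single bond to O3. O3 in turn is joined to C8, a carbon of a benzene ring, and S2 is bonded to C1 alone. Opposite C8 in that benzene ring stands a five-membered ring that holds one nitrogen atom and one oxygen atom. On the right side C1 still carries the methyl group, O3 is doubly bonded to C1, and S2 links C1 to C8. The carbon that changes partner is thus C8: it is bonded to O3 on the left and to S2 on the right. Read across the arrow, C8-O3 breaks and C8-S2 forms. At C1, O3-C1 rises to a double bond and C1-S2 drops to a single bond. Two heteroatoms stay on C1 on both sides, and the double bond passes from S2 to O3. The methyl group and both rings keep their own bonds as drawn. What the drawing leaves open is how high the path climbs and where on it the transition state lies.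

As for the energies, here the level is B3LYP-D3(BJ)/def2-SVP in the gas phase, energies are told in electronic energy and a barrier is measured from the minimum at the reactant end of the path, save where something else is named. By bond order is meant the Wiberg bond order in the IAO basis, by charge the IAO charge. The path has a single stage. The atoms to watch along the path are C8, S2 and O3. Once 27% of the stretch of the path in which the bonds change lies behind, the electronic energy at B3LYP-D3(BJ)/def2-SVP in the gas phase has come to 32.1 kcal/mol above the minimum at the reactant end of the path; C8-S2 measures 2.40 Å (bond order 0.24), C8-O3 measures 1.63 Å (0.75). Where does the transition state lie? 49% of the stretch of the path in which the bonds change lies before the transition state. By the bond orders, how far along is that point? Early or late is judged here by the bond orders: on average the two forming and breaking bonds have come 54% of their way at the transition state (early under 40%, late over 60%), which makes it central; the place on the way, in per cent of the stretch, is a second measure. How high is the barrier of the step? The path has a barrier that comes to 40.9 kcal/mol in electronic energy above the minimum at the reactant end of the path at B3LYP-D3(BJ)/def2-SVP in the gas phase, beside a barrier that comes to 42.8 kcal/mol in electronic energy above the minimum at the reactant end of the path at ωB97M-V/def2-TZVP//B3LYP-D3(BJ)/def2-SVP in the gas phase. Attention turns again to C8-S2 and C8-O3. Once 50% of the stretch of the path in which the bonds change lies behind, the electronic energy at B3LYP-D3(BJ)/def2-SVP in the gas phase has come to 40.9 kcal/mol above the minimum at the reactant end of the path; C8-S2 measures 2.27 Å (bond order 0.57), C8-O3 measures 1.87 Å (0.42). The point at 50% of that stretch is not the path's end: its energy stands 51.9 kcal/mol above the minimum at the product end of the path. For the whole step the calculation gives a reaction energy of -11.0 kcal/mol in electronic energy between the minima at the two ends of the path at B3LYP-D3(BJ)/def2-SVP in the gas phase.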